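`Fc1cccc([N:2]=[N+:9]=[N-:5])c1.C[C:6](C)=[CH2:4]`

The ring of atoms in which the bonds change has five members: the three nitrogens N2, N9 and N5 of the azide and the two alkene carbons C4 and C6. The azide is `Fc1cccc([N:2]=[N+:9]=[N-:5])c1`, a benzene ring that carries the chain of three nitrogen atoms and, meta to that chain, a fluorine atom. N2 is the nitrogen bonded to the benzene ring. N9 is the central nitrogen and bears the formal positive charge. N5 is the terminal nitrogen, bears the formal negative charge and has no substituent. The alkene is `C[C:6](C)=[CH2:4]`, a hydrocarbon of four carbon atoms. C4 is its methylene end, with two hydrogens, and C6 is the other alkene carbon, with two methyl groups and no hydrogen.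

In this step, two bonds form: N2-C4 joins the aryl-bearing nitrogen to the methylene end, and N5-C6 joins the terminal nitrogen to the carbon with the two methyl groups. In the same step, N2-N9 drops to a single bond and C4-C6 drops to a single bond.

The product is `C[C:6]1(C)[CH2:4][N:2](c2cccc(F)c2)[N:9]=[N:5]1`, a neutral five-membered ring of three adjacent nitrogen atoms and two adjacent carbon atoms. Around this ring, the atoms run N2, N9, N5, C6, C4 and back to N2. N5 and N9 are joined by the ring's one double bond, and neither bears a substituent. The fluorinated aryl group stays on N2, which is now bonded to N9 and C4. The two methyl groups stay on C6, which is now bonded to N5 and C4. The two hydrogens stay on C4, the ring's methylene group.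

46 reactions that we have computed ourselves make up a card of this reaction's class: each, as drawn, a 1,3-dipolar cycloaddition of an azide to an alkene, each with a path that joins its two ends; all of them are computed here along the path that bonds the substituted carbon of the alkene to the terminal nitrogen of the azide, and pair an azide with a 1,1-disubstituted alkene. The level is ωB97M-V/def2-TZVP//B3LYP-D3(BJ)/def2-SVP in the gas phase, the energies are electronic, and a barrier counts from the separated molecules. Eight of ten barriers of the card lie between 15.7 kcal/mol and 22.0 kcal/mol; the median is 19.2 kcal/mol. Tried on its own members, each left out in turn, the median of the others misses the calculated barrier by 2.5 kcal/mol on the mean; 33% of these estimates lie within two kcal/mol. Made without this reaction, the estimate is 19.2 kcal/mol. Calculated, the barrier is 21.3 kcal/mol. Among the card's barriers this one lies inside the span that holds eight of ten. The estimate missed by 2.1 kcal/mol, too low; that is about as large as the card's mean error of 2.5 kcal/mol. At the saddle point, N2-C4: between 2.02 Å and 2.18 Å in eight of ten of the card's reactions, 2.12 Å by the card's estimate, 2.18 Å in the calculation; N5-C6: between 2.14 Å and 2.28 Å in eight of ten of the card's reactions, 2.19 Å by the card's estimate, 2.15 Å in the calculation. The saddle point is early, judged by how far the bond changes have come.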